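The bonds to make and break can be read off the drawing: `CO[c:9]1[cH:8][cH:1]o[cH:7]1.Fc1cccc(C[CH:3]=[O:2])c1>>CO[C:9]1=[CH:8][C@@H:1]2O[C@H:7]1[C@H:3](Cc1cccc(F)c1)[O:2]2`. Two bonds form: C7-C3, from a furan carbon next to the ring oxygen to the aldehyde carbon, and C1-O2, from the other carbon next to the ring oxygen to the aldehyde oxygen. C3-O2 drops to a single bond. In the ring, C7-C9 and C8-C1 drop to single bonds and C9-C8 rises to a double bond, with the methoxy group staying on C9. The ring oxygen stays in place and ends up as a bridge between C1 and C7. The step drawn here, read from left to right, is a hetero-Diels-Alder reaction of a diene with a heterodienophile.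

The saddle point and the minima on both sides were optimised at B3LYP-D3(BJ)/def2-SVP, and every other level here is a single point on those structures. The transition state is endo, and at the saddle point the reacting atoms form a ring of six atoms. How high is the barrier at the level of the optimisation? What do the other levels make of those structures, and does the reaction energy keep its sign?

For all that comes next, unless the sentence names something else, read every energy as electronic energy at B3LYP-D3(BJ)/def2-SVP in the gas phase and every barrier as measured from the separated molecules. At the level of the optimisation, the step has a barrier of 15.2 kcal/mol in electronic energy above the separated molecules at B3LYP-D3(BJ)/def2-SVP in the gas phase. Keeping the structures and swapping the basis set, the calculation gives a barrier of 14.1 kcal/mol in electronic energy above the separated molecules at B3LYP-D3(BJ)/6-31G(d)//B3LYP-D3(BJ)/def2-SVP in the gas phase. Another basis set brings a barrier of 19.4 kcal/mol in electronic energy above the separated molecules at B3LYP-D3(BJ)/def2-TZVP//B3LYP-D3(BJ)/def2-SVP in the gas phase. With another functional on that basis set, the step has a barrier of 19.4 kcal/mol in electronic energy above the separated molecules at M06-2X/def2-TZVP//B3LYP-D3(BJ)/def2-SVP in the gas phase. A third functional comes with two basis sets, the first giving a barrier of 16.2 kcal/mol in electronic energy above the separated molecules at ωB97X-D/def2-SVP//B3LYP-D3(BJ)/def2-SVP in the gas phase. Its second basis set brings a barrier of 20.1 kcal/mol in electronic energy above the separated molecules at ωB97X-D/def2-TZVP//B3LYP-D3(BJ)/def2-SVP in the gas phase.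

Now the two ends of the reaction, in the same order. The level of the optimisation has a reaction energy that comes to -2.8 kcal/mol in electronic energy between the separate, relaxed molecules of the two sides at B3LYP-D3(BJ)/def2-SVP in the gas phase. The next single point brings a reaction energy that comes to -4.9 kcal/mol in electronic energy between the separate, relaxed molecules of the two sides at B3LYP-D3(BJ)/6-31G(d)//B3LYP-D3(BJ)/def2-SVP in the gas phase, and the one behind it a reaction energy that comes to 2.4 kcal/mol in electronic energy between the separate, relaxed molecules of the two sides at B3LYP-D3(BJ)/def2-TZVP//B3LYP-D3(BJ)/def2-SVP in the gas phase. With the second functional, the step has a reaction energy that comes to -4.6 kcal/mol in electronic energy between the separate, relaxed molecules of the two sides at M06-2X/def2-TZVP//B3LYP-D3(BJ)/def2-SVP in the gas phase. The third functional brings a reaction energy that comes to -7.4 kcal/mol in electronic energy between the separate, relaxed molecules of the two sides at ωB97X-D/def2-SVP//B3LYP-D3(BJ)/def2-SVP in the gas phase on its first basis set. On its second, the calculation arrives at a reaction energy that comes to -2.8 kcal/mol in electronic energy between the separate, relaxed molecules of the two sides at ωB97X-D/def2-TZVP//B3LYP-D3(BJ)/def2-SVP in the gas phase.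

What separates each barrier from the one at the level of the optimisation? Taking the levels in turn, in electronic energy in the gas phase, the change from B3LYP-D3(BJ)/def2-SVP to B3LYP-D3(BJ)/6-31G(d)//B3LYP-D3(BJ)/def2-SVP lowers the barrier, counted from the separated molecules, by 1.1 kcal/mol. For the next basis set, in electronic energy in the gas phase, the change from B3LYP-D3(BJ)/def2-SVP to B3LYP-D3(BJ)/def2-TZVP//B3LYP-D3(BJ)/def2-SVP raises the barrier, counted from the separated molecules, by 4.2 kcal/mol. With the second functional, in electronic energy in the gas phase, the change from B3LYP-D3(BJ)/def2-SVP to M06-2X/def2-TZVP//B3LYP-D3(BJ)/def2-SVP raises the barrier, counted from the separated molecules, by 4.2 kcal/mol. For the third functional on its second basis set, in electronic energy in the gas phase, the change from B3LYP-D3(BJ)/def2-SVP to ωB97X-D/def2-TZVP//B3LYP-D3(BJ)/def2-SVP raises the barrier, counted from the separated molecules, by 4.9 kcal/mol.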